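`C[C:5](=[O:4])[SiH2:6]C1CC1`

The bonds Si6-O4, to be made, and Si6-C5, to be broken, are the ones at stake in the reaction as drawn: `C[C:5](=[O:4])[SiH2:6]C1CC1>>C[C:5][O:4][SiH2:6]C1CC1`. As drawn, from left to right, this step is a 1,2-shift of silicon from carbon to oxygen in an acylsilane. The step has one reactant and one product, and no other molecule is drawn on either side. The reactant is neutral, with no formal charge on any atom. Its C5 is a carbonyl carbon: it bears a methyl group, a double bond to O4 and a single bond to Si6. O4 is terminal in the reactant, bound to C5 alone. Si6 carries four substituents: C5, two hydrogens and the cyclopropyl group. The cyclopropyl group is a ring of three carbons, drawn intact on both sides of the arrow. Si6 and O4 both stand on C5 in the reactant, and no bond joins them there. Among these three atoms, Si6-O4 forms, Si6-C5 breaks, and C5-O4 drops to a single bond. What is new in the product is the chain of C5, O4 and Si6, with O4 in the middle. O4 now bears two single bonds, one to C5 and one to Si6. Si6 has O4 in the place that C5 held, so it again carries four substituents. C5 now bears the methyl group and O4 and nothing else: a carbon with two bonds as drawn and no formal charge. Both barriers are electronic energies in the gas phase, counted from the reactant at its lowest located minimum, on geometries from B3LYP-D3(BJ)/def2-SVP. Between B3LYP/def2-SVP and B3LYP-D3(BJ)/def2-SVP this step's barrier moves by +1.1 kcal/mol: from 34.5 kcal/mol to 35.6 kcal/mol. Among the 81 steps of its class computed alike the median move is +1.3 kcal/mol; between +0.6 kcal/mol and +2.1 kcal/mol lie eight of ten: this step lies inside that span. For a next step of this class computed alike: add the class's median to the barrier at B3LYP/def2-SVP and allow for 0.8 kcal/mol: in eight of ten or more of these steps the sum lay that near the barrier at B3LYP-D3(BJ)/def2-SVP. For this step the sum is 35.8 kcal/mol and the barrier at B3LYP-D3(BJ)/def2-SVP 35.6 kcal/mol: 0.2 kcal/mol apart, within the allowance; without the median added the miss is 1.1 kcal/mol; this step is one of the 81 steps counted.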